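Study notes, starting from the groups at the reacting atoms, straight off the structures as drawn: `CS(=O)(=O)[C-:3]([N+:4](C)=[CH2:2])[C:5](CC#N)=[O:9]>>CS(=O)(=O)[C:3]1=[C:5](CC#N)[O:9][CH2:2][N:4]1C`. The step drawn here, read from left to right, is a ring closure of an acyl azomethine ylide to a 4-oxazoline. The left side is one open-chain molecule with two opposite formal charges on neighbouring atoms, the minus on C3 and the plus on N4. C3 bears the methylsulfonyl group and is singly bonded to C5, the carbonyl carbon of the acyl part. C5 bears the cyanomethyl group, and O9 is its carbonyl oxygen, double-bonded to it. N4 bears a methyl group and holds C2, a methylene end, by a double bond. The right side is also one molecule, an isomer of the left one, drawn with no formal charges: a five-membered ring holding one nitrogen and one oxygen. The one new bond is C2-O9, which joins the methylene end to the carbonyl oxygen and closes the ring. No drawn bond breaks outright. Three drawn bond orders change as well. N4-C2 drops to a single bond. C5-O9 drops to a single bond. C3-C5 rises to a double bond, and that double bond lies inside the ring. In this class one molecule becomes another; both reaction energies are taken between the reactant and the product, each at its lowest located minimum, the reactant side's energy being taken off the product side's; the level is B3LYP-D3(BJ)/def2-SVP in the gas phase, for geometries and harmonic frequencies too. This step has an electronic reaction energy of -7.3 kcal/mol; with zero-point energy it stands at -6.1 kcal/mol: a correction of +1.2 kcal/mol. Zero-point energy is what vibrations hold even at absolute zero, and the correction is its change from the reactant side to the product side; as many molecules leave as entered, and what changes is how stiff the vibrations are. Taking every class together, over 17,607 computed steps in which one molecule becomes another, none larger than 26 non-hydrogen atoms, the middle one of the corrections is 0.0 kcal/mol; four in five stay between -0.9 kcal/mol and +1.9 kcal/mol; without a class to go by, the rule by the count of molecules gives the estimate: the electronic reaction energy itself, with a margin of 1.9 kcal/mol. For the 55 steps counted in this class alone the correction has a median of +1.1 kcal/mol and spans +0.9 kcal/mol to +1.3 kcal/mol in four cases of five; this step lies inside that range. On a further step of the class the estimate of the reaction energy with zero-point energy is its electronic reaction energy plus 1.1 kcal/mol, with a margin of 0.2 kcal/mol, and at least four in five of the counted corrections lie that near the median; such a margin covers the correction alone and says nothing of how accurate either reaction energy is. Worked on this step, the rule by the count of molecules keeps -7.3 kcal/mol; the calculation has -6.1 kcal/mol; the two lie 1.2 kcal/mol apart, inside the count's margin of 1.9 kcal/mol. The class's rule yields -7.3 kcal/mol plus 1.1 kcal/mol, that is -6.2 kcal/mol, and leaves 0.1 kcal/mol to the computed -6.1 kcal/mol: inside the class's margin of 0.2 kcal/mol; the nearer estimate is the class's.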